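Student: Take this step, `[CH:4]#[N+:8][CH2-:6].FC(F)(F)[C:7]1=[CH:3]CCC1>>FC(F)(F)[C@@:7]12CCC[C@@H:3]1[CH2:6][N:8]=[CH:4]2`: which bonds change, how far along are they at the transition state, and how high is the barrier?

Tutor: On seeing the structures, the forecaster thought that the small molecule on the left would be the electron-rich partner of the two. It reasoned that its methylene carbon C6 would be the stronger nucleophile and that the nitrile carbon C4 would be the weaker end, a ranking that is probably mistaken, since the nitrile carbon is usually the more nucleophilic end of a nitrile ylide.

Let us read the drawing slowly before going on with that line of thought. The step drawn here, read from left to right, is a 1,3-dipolar cycloaddition of a nitrile ylide to an alkene. Partner A is `[CH:4]#[N+:8][CH2-:6]`, which bears C4, C6 and N8, and partner B is `FC(F)(F)[C:7]1=[CH:3]CCC1`, which bears C3 and C7. In partner A, C4 bears one hydrogen and is joined to N8 by a triple bond. N8 carries the formal positive charge and is joined to C6, the methylene end, which carries the formal negative charge. In partner B, C7 bears the trifluoromethyl group and C3 bears a hydrogen, and these two atoms share the ring double bond. Two bonds must form, C4-C7 and C6-C3. C7-C3 drops to a single bond in the product, where N8 is doubly bonded to C4. The product is a bicycle in which a five-membered ring containing nitrogen is fused to a five-membered carbon ring.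

The forecaster reasoned that the trifluoromethyl group would draw electron density from the alkene and would make C3 the electrophilic site. It expected the strongest early contact to be the one between C6 and C3. It also expected C6-C3 to be the shorter of the two distances at the transition state. C4-C7 should stay distinctly longer because C7 would be turning quaternary and would carry the trifluoromethyl group. The forecaster judged that a good electronic match would ease the barrier, and that the new bond at C7 would add some cost to it. It reasoned that an easy climb and a strongly exothermic ring closure would place the transition state early, with both new bonds still long.

With that in mind, let us go to the calculation and begin with the two distances. The optimised saddle point has C4-C7 at 2.43 Å at the transition state. The forecast of 2.60 Å for C4-C7 was 0.17 Å too long. The second forming bond stands at C6-C3 at 2.49 Å. The forecast of 2.20 Å for C6-C3 was 0.29 Å too short. Side by side, C4-C7 at the transition state, 2.43 Å, is shorter than C6-C3, 2.49 Å. For scale, the finished bicycle has C4-C7 at 1.52 Å at the product end of the path and C6-C3 at 1.56 Å.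

Distances alone leave open how much bonding is present, so we turn to bond orders. Bond orders are Wiberg bond orders in the IAO basis and charges are IAO charges, at B3LYP-D3(BJ)/def2-SVP. The saddle point carries a C4-C7 bond order of 0.21 at the transition state and a C6-C3 bond order of 0.23. Beside them stand a C7-C3 bond order of 1.61 and an N8-C6 bond order of 1.46. Now set the forming bonds against their values in the product. C4-C7 has covered 21% of the way to its product bond order at the transition state, and C6-C3 has covered 24% of the way to its product bond order. The two forming bonds have made 22% of their change in bond order on average. The blind forecast that the transition state would be early holds: the transition state is early. Along the path the bonds change in one stage, and along the path C6-C3 and C4-C7 change together.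

Then the energetics. Energies are given in electronic energy at ωB97M-V/def2-TZVP//B3LYP-D3(BJ)/def2-SVP in the gas phase and a barrier is counted from the complex of the two partners, unless something else is named. Between the two ends of the path lies a -74.0 kcal/mol reaction energy between the minima at the two ends of the path, in electronic energy at ωB97M-V/def2-TZVP//B3LYP-D3(BJ)/def2-SVP in the gas phase. Each partner has to be deformed to reach the saddle point, and the electronic distortion energy of partner A at B3LYP-D3(BJ)/def2-SVP in the gas phase, 10.0 kcal/mol, is larger than that of partner B, 5.7 kcal/mol. Against this stands an electronic interaction energy of -13.6 kcal/mol between the two distorted partners at the transition state at B3LYP-D3(BJ)/def2-SVP in the gas phase. One height of the climb is a 2.0 kcal/mol barrier above the separated molecules, in electronic energy at B3LYP-D3(BJ)/def2-SVP in the gas phase. The height you asked about is a 9.8 kcal/mol barrier above the complex of the two partners, in electronic energy at ωB97M-V/def2-TZVP//B3LYP-D3(BJ)/def2-SVP in the gas phase. The blind forecast of 9.0 kcal/mol for the barrier in electronic energy above the complex of the two partners at ωB97M-V/def2-TZVP//B3LYP-D3(BJ)/def2-SVP in the gas phase was 0.8 kcal/mol too low, which counts as a hit.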